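What has to happen to `[H]/[N:9]=[N:4]\[N:7](O)[CH:5](C)[CH2:1]C` for it to fall apart into `C/[CH:1]=[CH:5]/C` and `O/[N:7]=[N:4]\[NH2:9]`? Read the labels. N9-H1 forms. C1-H1 breaks, and C5-N7 breaks as well. Between the two carbons, C1-C5 rises to a double bond. On the nitrogen side, N7-N4 rises to a double bond, and N9-N4 drops to a single bond. H1 leaves C1 and ends on N9, the terminal nitrogen of the chain, while the nitrogen that bears the hydroxyl group lets go of C5. At the saddle point the reacting atoms form a ring of six atoms.

That is what the drawings tell, and a sceptic stops there. How high is the barrier for this step? And how far does the answer depend on the level that is asked? A convention has to be fixed beforehand: the level is B3LYP-D3(BJ)/def2-SVP in the gas phase and the energies are given in electronic energy, unless something else is named; a barrier is counted from the minimum at the reactant end of the path.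

The saddle point and the minima on both sides of it were optimised at B3LYP-D3(BJ)/def2-SVP; every other level is a single point on those structures. With that settled, the barriers can be set side by side: keeping the structures of the saddle point and of the minima on both sides as B3LYP-D3(BJ)/def2-SVP gave them, the barrier in electronic energy above the minimum at the reactant end of the path in the gas phase is 48.7 kcal/mol at B3LYP-D3(BJ)/def2-SVP, 49.8 kcal/mol at B3LYP/def2-SVP and 53.5 kcal/mol at M06-2X/def2-TZVP.

What is known of the energy between the two ends of the path? The geometry's own level yields a reaction energy in electronic energy between the minima at the two ends of the path at B3LYP-D3(BJ)/def2-SVP in the gas phase that comes to 1.4 kcal/mol. Next to it stands a reaction energy in electronic energy between the minima at the two ends of the path at B3LYP/def2-SVP//B3LYP-D3(BJ)/def2-SVP in the gas phase that comes to -0.5 kcal/mol. The third level returns a reaction energy in electronic energy between the minima at the two ends of the path at M06-2X/def2-TZVP//B3LYP-D3(BJ)/def2-SVP in the gas phase that comes to 1.5 kcal/mol.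

Now the shifts of the barrier. What does the dispersion term do here? In the calculation, at B3LYP-D3(BJ)/def2-SVP, in electronic energy, the D3(BJ) dispersion term lowers the barrier, counted from the minimum at the reactant end of the path, by 1.1 kcal/mol. And what does the other level do to the number? Here, in electronic energy in the gas phase, the change from B3LYP-D3(BJ)/def2-SVP to M06-2X/def2-TZVP//B3LYP-D3(BJ)/def2-SVP raises the barrier, counted from the minimum at the reactant end of the path, by 4.7 kcal/mol.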